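The bonds at issue, read from `O=S(=O)(c1ccccc1)[CH:3]=[N+:6]=[N-:7].C[C:4]#[CH:9]>>C[C:4]1=[CH:9][N:7]=[N:6][C@@H:3]1S(=O)(=O)c1ccccc1`, are C3-C4 and N7-C9, which have to be made; no bond has to be broken outright. The molecule on the left, `O=S(=O)(c1ccccc1)[CH:3]=[N+:6]=[N-:7]`, carries the chain C3, N6, N7, with a formal positive charge on N6 and a formal negative charge on the terminal N7. Its partner, `C[C:4]#[CH:9]`, has a carbon-carbon triple bond between C4 and C9 at the end of a three-carbon chain. The product, `C[C:4]1=[CH:9][N:7]=[N:6][C@@H:3]1S(=O)(=O)c1ccccc1`, holds all five of these atoms in one five-membered ring. As drawn, from left to right, this step is a 1,3-dipolar cycloaddition of a diazo compound to an alkyne.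

Taking the atoms in turn, C3 is the carbon of the diazo group. It bears one hydrogen and a phenylsulfonyl group, attached through sulfur, and that sulfur also carries two oxygen atoms and the phenyl ring. N6 is bonded to C3 and to N7 and bears no other group, while N7 is bonded to N6 alone. On the alkyne, C4 is the internal carbon and bears a methyl group, whereas C9 is the terminal carbon and bears a hydrogen. The two new bonds therefore join the carbon with the sulfonyl group to the carbon with the methyl group, and the terminal nitrogen to the terminal alkyne carbon. In the product the phenylsulfonyl group on C3 and the methyl group on C4 stand on neighbouring ring atoms. C3 ends with four single bonds, to hydrogen, sulfur, C4 and N6, and it is drawn with one defined configuration.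

Beyond the two new bonds, C3-N6 drops to a single bond from the double bond drawn in the diazo group. C4-C9 drops to a double bond from the triple bond of the alkyne. N7-N6 is drawn as a double bond on both sides of the arrow. The formal charges on N6 and N7 are gone in the product, which is drawn as neutral. At the saddle point the reacting atoms C3, C4, C9, N7 and N6 form a ring of five atoms.

A bond's progress is the share made of its change in Wiberg bond order from end to end of the path; the energies, electronic, in the gas phase, at B3LYP-D3(BJ)/def2-SVP, count from the complex of the two partners. This step's barrier is 18.9 kcal/mol and its reaction energy -51.5 kcal/mol. The saddle point has C3-C4 at 2.29 Å (bond order 0.29) and N7-C9 at 2.26 Å (bond order 0.28). At the saddle point the two forming bonds have come 26% of their way on the mean; its class, 233 steps computed alike, has a median of 27%, with eight of ten from 23% to 30%: this step lies inside that span. Up to a reaction energy of -44.0 kcal/mol, their median, these steps make up the more downhill half, with saddle points at a median of 25%; the other half at 28%: in this class the bonds have come less far at the saddle points of the more downhill steps; this step is of the more downhill half. Over 87 classes computed alike the classes' saddle points lie at a median of 27% in the most downhill third of the classes, by their median reaction energies (-107.9 kcal/mol to -31.5 kcal/mol), of 39% in the middle third and of 51% in the third at the uphill end (-9.5 kcal/mol to +39.7 kcal/mol); this step's class, at -44.0 kcal/mol, stands in the first third; for related steps textbooks know this direction, the more downhill the earlier the saddle point, as the Hammond postulate. A next step of this step's class has 4 points to allow for around the class's median: eight of ten or more of its steps keep within that; less far the more downhill that next step is.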